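Start with what sits at the reacting atoms in `C[C:2](=[O:9])[N:7](c1cccc(C#N)c1)[SiH3:8]>>C/[C:2]([O:9][SiH3:8])=[N:7]\c1cccc(C#N)c1`. On the left, N7 carries three groups: the silyl group through Si8, an aromatic ring with a cyano group meta to the nitrogen, and the acetyl carbon C2, which also bears a methyl group and the carbonyl oxygen O9. The step drawn here, read from left to right, is a 1,3-shift of a silyl group from nitrogen to oxygen. The left-hand molecule is an amide whose nitrogen has no hydrogen on it. The right-hand molecule is a silyl imidate, and neither side has a formal charge anywhere in the drawing. The new bond on the product side is Si8-O9, and the bond that is gone is Si8-N7. The N7-C2 bond rises to a double bond, and the C2-O9 bond drops to a single bond. O9 has C2 as its one partner on the left and two partners on the right, C2 and Si8. N7 has two partners on the right, C2 and the aromatic ring. The drawing places the aromatic ring on the same side of the N7-C2 double bond as the methyl group, and O9 on the other side. Each reaction energy is taken between the reactant and the product, each at its lowest located minimum; both levels are run on one set of geometries, from B3LYP-D3(BJ)/def2-SVP; all energies are electronic energies in the gas phase. The reaction energy of this step is 1.6 kcal/mol at B3LYP-D3(BJ)/def2-SVP, 0.2 kcal/mol at ωB97M-V/def2-TZVP, a shift of -1.4 kcal/mol. In this class, with 198 steps counted, the shift has a median of -1.7 kcal/mol, eight of ten from -2.9 kcal/mol to -1.3 kcal/mol; this step, one of those counted, lies inside that span. Given a further step of the class, the reaction energy at ωB97M-V/def2-TZVP is estimated as the one at B3LYP-D3(BJ)/def2-SVP less 1.7 kcal/mol, usually to within 1.2 kcal/mol (how far the span above reaches from its median); that margin is on the change of level alone. Worked on this step, 1.6 kcal/mol less 1.7 kcal/mol makes -0.1 kcal/mol, where ωB97M-V/def2-TZVP gives 0.2 kcal/mol; 0.3 kcal/mol apart, inside the margin.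

How often such an estimate holds was counted on some computed cases of the class; for further cases it may hold less often.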